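The forecaster thought first of a ring closure at the ends of a four-atom chain. As drawn, the reactant `C/[CH:6]=[C:4](/C(N)=O)[N:3]=[CH2:7]` carries a chain that runs from C6 through C4 and N3 to C7, with a methyl group on C6, a primary amide group on C4 and a methylene end at C7. The product `C[CH:6]1[CH2:7][N:3]=[C:4]1C(N)=O` is a ring of four atoms built from these same centres. The C6-C7 bond forms. The bond C6-C4 drops to a single bond, C4-N3 rises to a double bond, and C7-N3 drops to a single bond. No atom leaves the molecule and none joins it, so reactant and product are isomers.

From the small ring of the product the forecaster reasoned that the closure should cost energy overall. It reasoned further that the open chain would give up its delocalization on cyclizing, and that the amide group on C4 should stabilize the open form more than the ring. On these two arguments the forecaster concluded that the transition state would lie on the product side of the path. For the height of the climb the forecaster thought of the closure of the parent hydrocarbon diene as the reference, and it expected the nitrogen analogue with its amide group to come out similar or slightly higher. The forecaster argued that the two chain ends would have to twist toward each other, and that the methyl group on C6 should add some resistance to that motion. For the new bond it expected a separation at the saddle point between the distance of the folded chain ends and the final single bond, with both termini already pyramidal.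

Turning to the calculation, the path runs in one stage, and the saddle point, in which the reacting atoms form a ring of four, has a single imaginary frequency of 666i cm-1. The geometry there shows a C6-C7 distance of 2.15 Å at the transition state, and the finished ring has a C6-C7 distance of 1.56 Å at the product end of the path. How far the electrons have moved is a separate question from the distance, and for it a convention is needed: bond orders are Wiberg bond orders in the IAO basis and charges are IAO charges, at B3LYP-D3(BJ)/def2-SVP. The calculation gives a bond order of 0.57 for C6-C7 at the transition state, and C6-C7 has covered 55% of the way to its product bond order. The three bonds of the original chain show a bond order of 1.29 for C6-C4, a bond order of 1.52 for C4-N3 and a bond order of 1.37 for C7-N3. The charges at the two termini are the remaining local quantity. The calculation puts -0.12 e on C6 at the reactant end of the path and -0.09 e on C7. At the saddle point it puts -0.13 e on C6 at the transition state and -0.12 e on C7.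

The energies come next, and their convention is stated once: what follows is electronic energy at ωB97M-V/def2-TZVP on geometries from B3LYP-D3(BJ)/def2-SVP in the gas phase wherever nothing else is named, with each barrier counted from the minimum at the reactant end of the path. For the climb, on this one geometry the barrier in electronic energy above the minimum at the reactant end of the path in the gas phase comes to 44.3 kcal/mol at B3LYP-D3(BJ)/def2-SVP, 44.9 kcal/mol at M06-2X/def2-TZVP and 43.1 kcal/mol at ωB97M-V/def2-TZVP. Across the whole step the calculation gives a reaction energy of 1.5 kcal/mol in electronic energy between the minima at the two ends of the path at ωB97M-V/def2-TZVP//B3LYP-D3(BJ)/def2-SVP in the gas phase.

What remains is the comparison, item by item. On the barrier: the blind forecast of 43.0 kcal/mol for the barrier in electronic energy above the minimum at the reactant end of the path at ωB97M-V/def2-TZVP//B3LYP-D3(BJ)/def2-SVP in the gas phase came out 0.1 kcal/mol too low, which counts as a hit. On the length of the new bond: the blind forecast of 2.12 Å for C6-C7 at the transition state came out 0.03 Å too short, which counts as a hit. On the position of the saddle point along the path: the blind forecast that the transition state would be late does not hold: the transition state is central.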